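What sits on the reacting atoms can be read straight off the drawing: `N#Cc1cccc([C@H:5]2[CH:8]=[CH:6][CH2:1][CH:10]=[CH:11]2)c1>>N#Cc1cccc(-[c:5]2[cH:8][cH:6][cH:1][cH:10][cH:11]2)c1.[H][H]`. As drawn, from left to right, this step is a loss of dihydrogen from a cyclohexa-1,4-diene to an arene.

The left side is one molecule, `N#Cc1cccc([CH:5]2[CH:8]=[CH:6][CH2:1][CH:10]=[CH:11]2)c1`: a six-membered carbon ring with two double bonds, carrying a benzene ring that bears a cyano group. C5 is the ring carbon that holds this cyanophenyl group, and its one hydrogen is H5. The cyano group stands meta to the link between the rings. C1, across the ring from C5, is a methylene carbon, and H1 is one of its two hydrogens.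

The right side holds two molecules. One is `N#Cc1cccc(-c2ccccc2)c1`, two benzene rings joined by a single bond, one of them with the cyano group. The other is dihydrogen, `[H][H]`.

H5-C5 breaks and C1-H1 breaks. H5-H1 forms, joining the hydrogen from C5 to the hydrogen from C1. In the six-membered ring, C5-C8, C5-C11, C6-C1 and C1-C10 are single bonds on the left and gain double-bond character on the right. C8-C6 and C10-C11 are drawn double on the left and are bonds of a benzene ring on the right. C5 ends with the cyanophenyl group and no hydrogen, and C1 with one hydrogen.

The class is one in which one molecule becomes two; everything here is at B3LYP-D3(BJ)/def2-SVP in the gas phase, the geometries and harmonic frequencies too; for both reaction energies the reactant side's energy is taken off the product side's: a difference between the separate, relaxed molecules of the two sides; 298.15 K, every species an ideal gas at 1 atm. The electronic reaction energy of this step, -4.9 kcal/mol, becomes -18.2 kcal/mol in free energy: the correction amounts to -13.3 kcal/mol. The entropy term alone comes to -7.6 kcal/mol: two molecules move and turn freely where one did, and what was vibration is now free motion; the rest of the correction, -5.7 kcal/mol, is zero-point energy and thermal enthalpy. Across all classes, over 8,144 computed steps in which one molecule becomes two (none larger than 24 non-hydrogen atoms), around a median of -15.1 kcal/mol, four in five of the corrections lie from -17.1 kcal/mol to -13.3 kcal/mol; for a similar step of a class not counted here: take 15.1 kcal/mol off its electronic reaction energy; margin 2.0 kcal/mol. That margin comes from the steps counted, most of which lose a small molecule, and does not hold for every class: many steps that split a molecule take off about 18 kcal/mol. In this one class 117 steps are counted: median correction -13.8 kcal/mol, four fifths of them between -15.3 kcal/mol and -13.3 kcal/mol; this step lies at the upper end of that range. To estimate the reaction energy in free energy of a further step of this class, take 13.8 kcal/mol off its electronic reaction energy and allow 1.5 kcal/mol, as far as that range reaches from the median; the two margins come from how far the corrections scatter; the error of the level itself is in neither. For this step the count of molecules alone leads to -20.0 kcal/mol, the calculation to -18.2 kcal/mol: a gap of 1.8 kcal/mol, inside the count's margin of 2.0 kcal/mol. With the class's median instead, -4.9 kcal/mol less 13.8 kcal/mol makes -18.7 kcal/mol, 0.5 kcal/mol away from the computed -18.2 kcal/mol, inside the class's margin of 1.5 kcal/mol; of the two the class's rule lands nearer.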